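Start at the reactant end of the path, where no bond has started to change yet. The reaction as drawn is `C[N:9]=[N+:7]=[N-:3].C[C:1]#[C:2]c1cccnc1>>C[n:9]1[n:7][n:3][c:1](C)[c:2]1-c1cccnc1`. The step drawn here, read from left to right, is a 1,3-dipolar cycloaddition of an azide to an alkyne.

The left side holds two small molecules, and I read them the way I read any pair of reagents on a scheme. The azide is methyl azide, a chain of three nitrogens. N9 carries the methyl group, N7 in the middle carries the formal plus charge, and N3 at the outer end carries the formal minus charge. Its partner is an internal alkyne. C1 carries a methyl group and C2 carries a pyridine ring, a six-membered ring with one nitrogen in it. That ring is attached through a carbon with one other ring carbon between it and the ring nitrogen. Neither alkyne carbon has a hydrogen on it, so each reacting carbon bears a group, and the two groups differ. The azide bears its methyl group at one end only, on N9, while N3 is bonded to N7 alone.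

Now the connections. Two new bonds form: N9-C2 and N3-C1. No bond breaks, and every atom on the left turns up on the right. The new bonds tie the two ends of the azide chain to the two alkyne carbons, so a five-membered ring closes out of N9, N7, N3, C1 and C2. That ring is a triazole. C2-C1, drawn as a triple bond on the left, is a ring bond on the right, and N9-N7 and N7-N3, each drawn as a double bond on the left, are ring bonds there too.

The pairing of the ends decides what stands beside what in the product. N9 with its methyl group is bonded to C2 with its pyridine ring, so those two groups sit on neighbouring ring atoms. C1 with its methyl group is bonded to N3, which bears no group. N7 lies between N9 and N3. The pyridine ring and both methyl groups come through the step as drawn, and the pyridine nitrogen forms no new bond.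

At B3LYP-D3(BJ)/def2-SVP in the gas phase: electronic energies, counted from the complex of the two partners; a bond's progress is the share made of its change in Wiberg bond order between the path's two ends. The barrier comes to 21.9 kcal/mol, the reaction energy to -64.4 kcal/mol. The saddle point has N9-C2 at 2.24 Å (bond order 0.25) and N3-C1 at 2.14 Å (bond order 0.31). 22%: so far, on the mean, the two forming bonds have come at the saddle point; over 204 steps of the class, computed alike, the median is 22%, and the middle eight tenths run from 21% to 24%: this step lies at that median. Halved at the median of their reaction energies, -66.6 kcal/mol, these steps show a median of 21% at the saddle points of the more downhill half and of 22% in the other half: within a point of each other: in this class the two halves do not part; this step is of the less downhill half. Three classes, computed alike and ordered by their median reaction energies, each with that median and, behind it, the median of how far the bonds have come at its saddle points: this step's own class, 204 steps: -66.6 kcal/mol, 22%; 198 steps of the kind a transfer of two hydrogens from formic acid to a carbonyl group, drawn as one step: -17.6 kcal/mol, 42%; 49 steps of the kind a 1,5-shift of a silyl group between the two oxygens of a silyl enol ether of a 1,3-dicarbonyl compound: +0.7 kcal/mol, 50%. A next step of this step's class has 2 points to allow for around the class's median: eight of ten or more of its steps keep within that.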